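What the forecaster could see was the drawing of the step and the list of bonds that change in it; what it could not see was any computed number, whether an energy, a length or a charge. The step as drawn is `c1coc([N+:8]#[C-:2])n1.CO[c:1]1[n:5][n:7][c:3](OC)[n:6][n:9]1>>CO[C@@:1]12[C:2](=[N:8]c3ncco3)[C@@:3](OC)([N:7]=[N:5]1)[N:6]=[N:9]2`.

The step drawn here, read from left to right, is a [4+1] cycloaddition of an isocyanide to a 1,2,4,5-tetrazine. Partner A is `[C-:2]#[N+:8]c1ncco1`, which bears C2 and N8, and partner B is `CO[c:1]1[n:5][n:7][c:3](OC)[n:6][n:9]1`, which bears C1, C3, N5, N6, N7 and N9.

Partner B is a six-membered ring of two carbons and four nitrogens. C1 and C3 each carry a methoxy group and stand opposite each other in that ring, joined through N5 and N7 on one side and through N9 and N6 on the other. C2 is the terminal carbon of partner A, and N8 joins it to the carbon of the oxazole ring that lies between the ring oxygen and the ring nitrogen. In the product C2 is bonded to both C1 and C3, so two bonds form: C2-C1 and C2-C3. C1-N5, C1-N9, N6-C3 and C3-N7 drop to single bonds, N7-N5 and N9-N6 rise to double bonds, and C2-N8 stands as a double bond outside the new ring system.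

The forecaster pictured C2 as a carbon with a lone pair and an empty orbital, in the manner of a carbene. It reasoned that the four ring nitrogens should make partner B strongly electron deficient, so that the lone pair could donate into the ring. The forecaster expected the ring to pay an energy cost on giving up its conjugated character. It thought that the two methoxy groups would push density into the ring and blunt its electrophilicity. The oxazolyl group on N8 was thought to draw density from C2 and reduce its nucleophilicity. A value for the barrier above the complex of the two partners was guessed from these competing effects. The forecaster reasoned that the equivalence of C1 and C3 should give a nearly symmetric transition state. It also reasoned that a nucleophilic carbon attacking a polar heterocycle should lead with one bond, with C2-C1 the shorter of the two. Both new bonds should remain long beside the final single bonds. The forecaster concluded that the transition state would be central.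

The calculation now takes these questions in turn, beginning with the separate partners. Partner A has the HOMO of partner A at -7.5 eV at B3LYP-D3(BJ)/def2-SVP and the LUMO of partner A at -1.8 eV at B3LYP-D3(BJ)/def2-SVP. Partner B, for its part, has the HOMO of partner B at -6.4 eV at B3LYP-D3(BJ)/def2-SVP and the LUMO of partner B at -2.9 eV at B3LYP-D3(BJ)/def2-SVP. Crossing between the two molecules, the gap from the HOMO of partner A to the LUMO of partner B at B3LYP-D3(BJ)/def2-SVP, 4.6 eV, and the gap from the HOMO of partner B to the LUMO of partner A at B3LYP-D3(BJ)/def2-SVP, 4.6 eV, are about the same.

The next question is the energy of the step. Here the level is ωB97M-V/def2-TZVP//B3LYP-D3(BJ)/def2-SVP in the gas phase, energies are told in free energy (low modes after Grimme, 1 atm) and a barrier is measured from the complex of the two partners, save where something else is named. The path runs in one stage. The calculation gives a barrier of 28.8 kcal/mol at ωB97M-V/def2-TZVP//B3LYP-D3(BJ)/def2-SVP in the gas phase, in free energy (low modes after Grimme, 1 atm), above the complex of the two partners. The blind forecast of 23.0 kcal/mol for the barrier in free energy (low modes after Grimme, 1 atm) above the complex of the two partners at ωB97M-V/def2-TZVP//B3LYP-D3(BJ)/def2-SVP in the gas phase lies 5.8 kcal/mol under the calculated value. Between the start and the end of the step lies a reaction energy of 7.8 kcal/mol at ωB97M-V/def2-TZVP//B3LYP-D3(BJ)/def2-SVP in the gas phase, in free energy (low modes after Grimme, 1 atm), between the minima at the two ends of the path.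

The geometry of the saddle point comes next, one new bond at a time. The optimised structure has C2-C1 measuring 2.05 Å at the transition state; the forecast of 2.12 Å for C2-C1 is 0.07 Å longer than the calculated value and counts as a hit. The other new bond shows C2-C3 measuring 1.98 Å. The forecast of 2.40 Å for C2-C3 is 0.42 Å longer than the calculated value. Side by side, C2-C3 at the transition state, 1.98 Å, is shorter than C2-C1, 2.05 Å. The forecast that C2-C1 would be the shorter bond does not hold, though C1 and C3 are equivalent in partner B. Once formed, the two bonds show C2-C1 measuring 1.56 Å at the product end of the path and C2-C3 measuring 1.58 Å.

The electrons are the remaining matter. By bond order is meant the Wiberg bond order in the IAO basis, by charge the IAO charge, at B3LYP-D3(BJ)/def2-SVP. The two nitrogen-nitrogen bonds of the ring appear with an N9-N6 bond order of 1.60 at the transition state and an N7-N5 bond order of 1.59. Around C1 the ring bonds show a C1-N9 bond order of 1.16 and a C1-N5 bond order of 1.16. Around C3 stand an N6-C3 bond order of 1.14 and a C3-N7 bond order of 1.14. The link from the terminal carbon to its nitrogen has a C2-N8 bond order of 2.29. On C2 the path shows a charge of -0.02 e on C2 at the reactant end of the path and then a charge of 0.10 e on C2 at the transition state. C1 has a charge of 0.37 e on C1 at the reactant end of the path and then a charge of 0.35 e on C1 at the transition state, and C3 has a charge of 0.37 e on C3 at the reactant end of the path and then a charge of 0.34 e on C3 at the transition state. Between the molecules, partner A has given up 0.10 e of charge at the transition state, and partner B has taken up 0.10 e of charge at the transition state.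

The last question is where the saddle point stands on the way to the product. The new bonds themselves carry a C2-C1 bond order of 0.36 at the transition state and a C2-C3 bond order of 0.39. C2-C1 stands at 42% of its change in bond order, and C2-C3 stands at 48% of its change in bond order. The two forming bonds have made 45% of their change in bond order on average. The blind forecast that the transition state would be central holds: this is a central transition state.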